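Which bonds have to be made and broken in `CCOC(=O)[C:3]#[N+:2][S-:6].C[C:9](C)=[CH:8]C=O>>CCOC(=O)[C:3]1=[N:2][S:6][C@@H:8](C=O)[C:9]1(C)C`, and how high is the barrier of this step?

As drawn, from left to right, this step is a 1,3-dipolar cycloaddition of a nitrile sulfide to an alkene.

Two bonds form, C3-C9 and S6-C8. No bond breaks outright. C3-N2 drops from a triple to a double bond, and C9-C8 drops to a single bond. Take the molecules one at a time, reading each from the drawing. One is a nitrile sulfide: C3 carries an ethyl ester group and is triple-bonded to N2, which bears a formal positive charge, and N2 is joined to S6, the terminal atom, which bears a formal negative charge. The other is an unsaturated aldehyde. Its C9 carries two methyl groups, and C8, the other alkene carbon, carries one hydrogen and the formyl group. The product has a five-membered ring of C3, N2, S6, C8 and C9, and its N2 and S6 carry no formal charge. C8 is drawn as a stereocentre.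

Nothing was optimised in a solvent model: the gas-phase geometries are kept, and the energy in such a model is computed on them as they are; each barrier stands above the separated molecules; all barriers rest on electronic energies from B3LYP-D3(BJ)/def2-SVP.

In the gas phase this step's barrier is 3.5 kcal/mol; in a conductor-like polarizable continuum model of toluene it is 4.5 kcal/mol, and the shift is +1.0 kcal/mol.

In the class as counted, 570 steps, eight of ten shifts lie from +0.9 kcal/mol to +2.3 kcal/mol, around a median of +1.4 kcal/mol; this step belongs to those counted and lies within that span.

Turning to a further step of this class, the barrier in the gas phase plus 1.4 kcal/mol serves as the estimate of the one in the conductor-like model of toluene; that estimate has a margin of 0.9 kcal/mol, the span's greatest distance from the median; the margin tells how well the one medium's barrier can stand in for the other's, nothing on the continuum model's accuracy; more than half of the median shift is margin here (0.9 kcal/mol of 1.4 kcal/mol): the direction carries to a further step, the size much less so.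

On the present step 3.5 kcal/mol plus 1.4 kcal/mol comes out at 4.9 kcal/mol; the calculation in the conductor-like model of toluene gives 4.5 kcal/mol, and that leaves 0.4 kcal/mol, inside the margin; had nothing been added, 1.0 kcal/mol would lie between the two.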